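Let us draw the chain on the board and see what hangs on each reacting atom. Here is one of our five reactants with its labels: `FC(F)(F)c1cccc([C:6]#[C:7][CH2:3][S:9][CH:2]=[CH2:8])c1`. We walk in from the vinyl end. C8 is a terminal methylene carbon, double-bonded to C2, and C2 carries one hydrogen and the sulfur S9. S9 is bonded to the methylene carbon C3, C3 is bonded to the alkyne carbon C7, and C7 is triple-bonded to C6. C6 is where the group sits, in this case a 3-(trifluoromethyl)phenyl group.

Now the reaction as drawn: `FC(F)(F)c1cccc([C:6]#[C:7][CH2:3][S:9][CH:2]=[CH2:8])c1>>FC(F)(F)c1cccc([C:6]([CH2:8][CH:2]=[S:9])=[C:7]=[CH2:3])c1`. We see that C8-C6 forms and S9-C3 breaks, and the six atoms C8, C2, S9, C3, C7 and C6 make up a ring at the transition state. Around that ring, C2-S9 rises to a double bond, C8-C2 drops to a single bond and C3-C7 rises to a double bond, while the triple bond C7-C6 becomes a double bond. In the product, `[CH2:3]=[C:7]=[C:6]([CH2:8][CH:2]=[S:9])c1cccc(C(F)(F)F)c1`, the atoms C3, C7 and C6 stand in a row joined by two double bonds, and the methylene carbon C8 links C6 to C2.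

All five members run this one step, with the same labels, and only the group on C6 changes. The 3,5-difluorophenyl member, `[CH2:8]=[CH:2][S:9][CH2:3][C:7]#[C:6]c1cc(F)cc(F)c1`, also has a benzene ring bonded directly to C6, and that ring bears two fluorines. The propyl member, `[CH2:8]=[CH:2][S:9][CH2:3][C:7]#[C:6]CCC`, has a plain saturated chain on C6. The methoxymethyl member, `[CH2:8]=[CH:2][S:9][CH2:3][C:7]#[C:6]COC`, has a methylene carbon on C6 and an oxygen on that carbon. The benzyl member, `[CH2:8]=[CH:2][S:9][CH2:3][C:7]#[C:6]Cc1ccccc1`, has a methylene carbon on C6 and a phenyl ring on that carbon. That gives us two families on the board: two members with a ring bonded directly to C6, and three members with a saturated carbon bonded to C6. The atoms C8, C2, S9, C3 and C7 carry the same substituents in all five.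

Let us give the forecaster's reasoning from these drawings, before any energy. The forecaster reasoned that the vinyl sulfide end would be the electron-rich partner, and that C6 would be the electron-poor end under attack. The forecaster argued that anything making C6 more electrophilic should bring the barrier down. The forecaster expected that a ring on C6 would conjugate with the alkyne and the developing allene, and that this would spread charge and put those barriers below the alkyl-linked ones. The forecaster judged that two fluorines should outweigh one trifluoromethyl group. The 3,5-difluorophenyl member would then have the lowest barrier, with the 3-(trifluoromethyl)phenyl member next. The methoxymethyl member would come third, since its oxygen should pull inductively on C6 through the one carbon between them. The forecaster thought that the phenyl ring of the benzyl member should withdraw slightly, and that this member would lie just below the propyl member. The propyl group would be purely donating and would give the highest barrier.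

Now we need energies, and with them a convention. Unless the sentence names something else, read every energy as electronic energy at ωB97M-V/def2-TZVP on geometries from B3LYP-D3(BJ)/def2-SVP in the gas phase and every barrier as measured from the reactant at its lowest located minimum.

The blind forecast that the barriers would rise in the order the 3,5-difluorophenyl member, the 3-(trifluoromethyl)phenyl member, the methoxymethyl member, the benzyl member and the propyl member does not hold: in rising order of the barrier in electronic energy above the reactant at its lowest located minimum at ωB97M-V/def2-TZVP//B3LYP-D3(BJ)/def2-SVP in the gas phase: the methoxymethyl member, 26.1 kcal/mol; the benzyl member, 27.2 kcal/mol, and the propyl member, 28.1 kcal/mol, about the same; the 3,5-difluorophenyl member, 29.2 kcal/mol, and the 3-(trifluoromethyl)phenyl member, 29.2 kcal/mol, about the same. The five barriers span a range of 3.1 kcal/mol between the lowest and the highest value of the barrier in electronic energy above the reactant at its lowest located minimum at ωB97M-V/def2-TZVP//B3LYP-D3(BJ)/def2-SVP in the gas phase in the series.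

What else moves from member to member? We take one quantity at a time, and the reaction energy comes next. In rising order of the reaction energy in electronic energy between the reactant and the product, each at its lowest located minimum at ωB97M-V/def2-TZVP//B3LYP-D3(BJ)/def2-SVP in the gas phase: the methoxymethyl member, -5.3 kcal/mol, and the benzyl member, -5.2 kcal/mol, and the 3,5-difluorophenyl member, -4.7 kcal/mol, and the 3-(trifluoromethyl)phenyl member, -4.4 kcal/mol, about the same; the propyl member, -3.2 kcal/mol.

Then we ask about the saddle point itself, and for that we need our definitions on the board. Charges are IAO charges and bond orders are Wiberg bond orders in the IAO basis, at B3LYP-D3(BJ)/def2-SVP. How far along the path does the saddle point stand? The transition state is central in all five members. Let us take one member with a ring and two with a saturated carbon on C6. The two forming and breaking bonds have made 48% of their change in bond order on average at the transition state of the 3-(trifluoromethyl)phenyl member. Turning to the saturated side, the two forming and breaking bonds have made 46% of their change in bond order on average at the transition state of the propyl member, and the two forming and breaking bonds have made 44% of their change in bond order on average at the transition state of the methoxymethyl member.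

How evenly do the two bonds move? For the two members with a ring on C6 we have a synchronicity of 0.85 at the transition state of the 3-(trifluoromethyl)phenyl member and a synchronicity of 0.85 at the transition state of the 3,5-difluorophenyl member. For the three with a saturated carbon on C6 we have a synchronicity of 0.89 at the transition state of the propyl member, a synchronicity of 0.90 at the transition state of the benzyl member and a synchronicity of 0.90 at the transition state of the methoxymethyl member.

Next come the charges at the atom that carries the varied group. The two members with a ring give C6 with a charge of -0.04 e at the transition state of the 3-(trifluoromethyl)phenyl member and C6 with a charge of -0.04 e at the transition state of the 3,5-difluorophenyl member. The three with a saturated carbon give C6 with a charge of -0.02 e at the transition state of the propyl member, C6 with a charge of -0.02 e at the transition state of the benzyl member and C6 with a charge of -0.05 e at the transition state of the methoxymethyl member.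

That leaves the bond that breaks. How long is S9-C3 at the transition state? In rising order of the length of S9-C3 at the transition state: the methoxymethyl member, 2.28 Å, and the benzyl member, 2.30 Å, and the propyl member, 2.31 Å, about the same; the 3,5-difluorophenyl member, 2.36 Å, and the 3-(trifluoromethyl)phenyl member, 2.36 Å, about the same. Does this distance go along with the barrier? Among the five members, in every pair that differs in both, the lower barrier in electronic energy above the reactant at its lowest located minimum at ωB97M-V/def2-TZVP//B3LYP-D3(BJ)/def2-SVP in the gas phase goes with the shorter S9-C3 distance at the transition state; in two further pairs the barrier differs though that distance does not.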